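Start with who sits where in `C[C:5]([C-:6](C#N)[N+:4](c1ccccc1Cl)=[CH2:9])=[O:8]>>C[C:5]1=[C:6](C#N)[N:4](c2ccccc2Cl)[CH2:9][O:8]1`. C6 carries the cyano group and a formal minus charge, and it is bonded to N4 and to C5. C5 carries a methyl group and is double-bonded to O8. N4 carries a chlorophenyl group and a formal plus charge, and it is double-bonded to C9, a methylene end with nothing else on it.

As drawn, from left to right, this step is a ring closure of an acyl azomethine ylide to a 4-oxazoline.

The product has a five-membered ring. One bond forms, C9-O8, and none breaks as drawn. In the same step, N4-C9 drops to a single bond, C5-O8 drops to a single bond, and C6-C5 rises to a double bond. That leaves several open questions for a chemist looking at the drawing. How close are C9 and O8 at the saddle point? How far has each of the bonds moved there? What happens to the charges on the two atoms that join? How high is the climb, and where does the step end?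

By bond order is meant the Wiberg bond order in the IAO basis, by charge the IAO charge, at B3LYP-D3(BJ)/def2-SVP.

The optimised saddle point has a C9-O8 distance of 2.12 Å at the transition state, set beside a C9-O8 distance of 1.44 Å at the product end of the path. The new bond shows a C9-O8 bond order of 0.33 at the transition state, and C9-O8 has covered 28% of the way to its product bond order. The three bonds that rearrange around it show a C6-C5 bond order of 1.31, an N4-C9 bond order of 1.44 and a C5-O8 bond order of 1.49. As for its place on the path, the saddle point is early.

Now the joining atoms. The calculation has C9 with a charge of -0.19 e at the reactant end of the path and C9 with a charge of -0.03 e at the transition state. On the other side of the new bond stands O8 with a charge of -0.47 e at the reactant end of the path and O8 with a charge of -0.45 e at the transition state.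

The level is ωB97X-D/def2-SVP//B3LYP-D3(BJ)/def2-SVP in the gas phase, the energies are given in free energy (harmonic, 1 atm) and a barrier is counted from the minimum at the reactant end of the path, unless something else is named.

Closing the ring takes a 7.6 kcal/mol barrier above the minimum at the reactant end of the path, in free energy (harmonic, 1 atm) at ωB97X-D/def2-SVP//B3LYP-D3(BJ)/def2-SVP in the gas phase. The step ends with a reaction energy of -11.7 kcal/mol between the minima at the two ends of the path, in free energy (harmonic, 1 atm) at ωB97X-D/def2-SVP//B3LYP-D3(BJ)/def2-SVP in the gas phase.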